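`C[C:2](=[CH2:1])[CH-:8][N+:6](c1ccccc1)=[CH2:3]>>C[C:2]1=[CH:8][N:6](c2ccccc2)[CH2:3][CH2:1]1`

`C[C:2](=[CH2:1])[CH-:8][N+:6](c1ccc(C#N)cc1)=[CH2:3]>>C[C:2]1=[CH:8][N:6](c2ccc(C#N)cc2)[CH2:3][CH2:1]1`

Taken from left to right as drawn, the one reaction is a 1,5-electrocyclisation of a C-vinyl azomethine ylide and so is the other.

The phenyl member and the 4-cyanophenyl member share one skeleton and one set of bond changes. On the left-hand side of each stands an open chain. Its methylene end C1 is double-bonded to C2, which carries a methyl group and is joined to C8. C8 bears the negative charge and is joined to N6, and N6 bears the positive charge and is double-bonded to another methylene end, C3. On the right-hand side of each stands a neutral five-membered ring. The two methylene ends are now joined: C3-C1 is the new bond, and it closes the ring through C2, C8 and N6. No bond is gone as drawn. C2-C1 drops to a single bond, N6-C3 drops to a single bond, and C8-C2 rises to a double bond. Both formal charges are gone. The one group changed is the ring on N6: a plain phenyl ring in the phenyl member, and a phenyl ring carrying a cyano group in the 4-cyanophenyl member. On both sides of each reaction, that ring sits directly on N6, an atom whose bond to C3 changes. The cyano group sits further off, on the ring carbon opposite the one bonded to N6.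

Lower means further towards the negative; at 1.0 kcal/mol or less apart, two reaction energies are too close to call; at neither level is a structure relaxed again: reactants and products stand as optimised at B3LYP-D3(BJ)/def2-SVP; only the level changes; the reaction energies stay electronic and in the gas phase; right-hand side less left-hand side, taken between the reactant and the product, each at its lowest located minimum: that is either member's reaction energy. The reaction energies at M06-2X/def2-TZVP are -47.1 kcal/mol (the phenyl member) and -51.4 kcal/mol (the 4-cyanophenyl member); the 4-cyanophenyl member's reaction energy is the lower of the two, by 4.3 kcal/mol. The phenyl member's reaction energy at ωB97M-V/def2-TZVP amounts to -49.2 kcal/mol, the 4-cyanophenyl member's to -53.2 kcal/mol, so that the 4-cyanophenyl member lies 4.0 kcal/mol lower. On paper, the 4-cyanophenyl member's reaction forwards and the phenyl member's backwards add up to an exchange, whose energy is the 4-cyanophenyl member's reaction energy less the phenyl member's. From M06-2X/def2-TZVP to ωB97M-V/def2-TZVP, -2.1 kcal/mol is the shift of the phenyl member's reaction energy and -1.8 kcal/mol that of the 4-cyanophenyl member's; that takes the difference from -4.3 kcal/mol to -4.0 kcal/mol: a change of 0.3 kcal/mol. From 78 reactions of this class 122 pairs were formed and counted: by size, reaction energies shift by 3.7 kcal/mol in the median and differences change by 0.3 kcal/mol; eight in ten differences change by no more than 0.6 kcal/mol; a lower member is named at M06-2X/def2-TZVP in 101 pairs; at ωB97M-V/def2-TZVP that member stays lower in 95, gives way in none, and the call is too close in 6; that count includes this pair. If a further pair from the class is to be judged, the difference at M06-2X/def2-TZVP is kept as the estimate at ωB97M-V/def2-TZVP, with 0.6 kcal/mol either way covering eight cases out of ten; the lower member stays the lower in 95 of 101 pairs that can be ranked; for a single reaction energy the median shift is 3.7 kcal/mol, two times the difference's 0.3 kcal/mol or more; agreement between the two settings is counted; the accuracy of either level is a separate matter. This pair: a change of 0.3 kcal/mol in the difference, within the 0.6 kcal/mol that covers eight pairs in ten; the 4-cyanophenyl member stays the lower member, at M06-2X/def2-TZVP and at ωB97M-V/def2-TZVP.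

How often such an estimate holds was counted on some computed cases of the class; for further cases it may hold less often.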